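`[Au+:2]<-1(<-[CH:6]#[C:4]1CN[C:3](=[O:5])C(=O)NCC(OC)=O)<-[P:1](C(C)C)(C(C)C)C(C)C`

I start at the gold. Au2 holds a phosphorus ligand and, side-on, the triple bond C6-C4. I draw the step: `[Au+:2]<-1(<-[CH:6]#[C:4]1CN[C:3](=[O:5])C(=O)NCC(OC)=O)<-[P:1](C(C)C)(C(C)C)C(C)C>>[Au:2](<-[P:1](C(C)C)(C(C)C)C(C)C)/[CH:6]=[C:4]1\C[NH+]=[C:3]([O:5]1)C(NCC(OC)=O)=O`. In the starting complex Au2 bears triisopropylphosphine. The step is the attack of an amide oxygen on an alkyne bound to gold. I trace the chain: C4 carries a methylene, then a nitrogen, then C3 with its oxygen O5. C3 also carries a further carbonyl, and the chain ends in a methyl ester. The system holds one positive charge in all, and the counterion was left out. The source of energies and structures is OrbMol v2, which is a neural network potential. In the drawing C4-O5 forms, and Au2-C4 breaks. After the step, C4, O5, C3, the nitrogen and the methylene make one ring.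

The forecaster had the drawing, the kind of step, the method and a note on the starting form, and no number. The forecaster took the phosphine as a strongly donating ligand that left the gold cation a good but not extreme activator of the alkyne, with its bulk too far from the incoming oxygen to hinder it. It pictured the gold already slipping toward C6, with C4 better able to bear positive charge, and it took this slippage as the main motion along the path. The short tether looked good for closure, yet O5 seemed weakened by the electron-withdrawing carbonyl attached to its own, and that pointed to a moderately raised barrier and a somewhat later saddle point than for a simple amide. It reasoned that the start also had to give up any favourable contact between the cationic metal fragment and the polar chain. For the end, it weighed a strong carbon-oxygen bond and a vinyl gold bond against the lost pi bond. The charge moved onto a protonated ring, hurt by the neighbouring carbonyl but helped by resonance and perhaps a hydrogen bond from the ring nitrogen hydrogen to the oxo group, and it settled on moderate exothermicity.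

I turn to the calculated path. C4-O5 runs from 2.09 Å at the saddle to 1.49 Å after the step. For C4-O5 at the transition state the guess came to 2.10 Å, 0.01 Å too long. Before the step Au2-C4 is 2.32 Å, at the saddle point 2.74 Å, after the step 3.01 Å. For Au2-C4 in the transition structure the forecast came to 2.60 Å, 0.14 Å too short. At the saddle point Au2-C6 measures 2.12 Å; it is 2.26 Å before the step and 2.06 Å after the step. At the saddle point C6-C4 stands at 1.25 Å; it is 1.22 Å before the step and 1.31 Å after the step. O5-C3 measures 1.23 Å at the saddle point, against 1.22 Å before the step and 1.28 Å after the step. The angle Au2-C6-C4 goes from 77° before the step to 106° at the saddle and to 125° after the step. OrbMol v2 approximates ωB97M-V/def2-TZVPD, and a small network trained at that level on similar steps corrected its electronic energies. At the transition state the angle P1-Au2-C6 is 177°, after the step 179°. The measure is gas-phase electronic energy, from the first minimum. The path crosses a 17.0 kcal/mol barrier. The path was followed from one initial conformer. For the barrier the guess stood at 13.0 kcal/mol, 4.0 kcal/mol too low. The second minimum sits 6.5 kcal/mol above the first. I also note a return barrier of 10.5 kcal/mol. The guess for end minus start, -9.0 kcal/mol, was 15.5 kcal/mol too low.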